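In the reactant `N#Cc1ccc(/[CH:3]=[CH:2]/[CH2:9][SiH3:4])cc1`, C3 is an alkene carbon bearing one hydrogen and a benzene ring, and that ring carries a cyano group para to C3. C2, the other alkene carbon, bears one hydrogen and the methylene carbon C9, and C9 bears two hydrogens and the silyl group, whose silicon atom is Si4. The product is `N#Cc1ccc([C@H:3]([CH:2]=[CH2:9])[SiH3:4])cc1`. As drawn, from left to right, this step is a 1,3-silyl shift of an allylsilane.

Three hydrogens sit on Si4, and C9 is the only carbon bonded to it in the reactant. The double bond C2-C3 is drawn with the benzene ring and C9 trans across it. The three carbons C3, C2 and C9 form the chain that carries the change, with the ring at the C3 end and silicon at the C9 end. Two bonds at silicon change: Si4-C9 breaks and Si4-C3 forms. Silicon exchanges one carbon partner for the other and keeps its three hydrogens. In the same step, C2-C3 drops to a single bond and C9-C2 rises to a double bond. The cyano group and the benzene ring stand outside the list of changing bonds. No atom is gained or lost, so reactant and product are isomers, and neither carries a formal charge. What is new in the product is the terminal double bond C9-C2 and the silicon-carbon bond Si4-C3: C3 now bears four different groups, namely hydrogen, the benzene ring, the silyl group and a vinyl group, and it is a stereocentre drawn in one configuration.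

Counted from the reactant at its lowest located minimum; in this class one molecule passes through the saddle point; all at B3LYP-D3(BJ)/def2-SVP in the gas phase, the geometries and harmonic frequencies too. Zero-point energy is what a molecule's vibrations keep at absolute zero; a barrier takes in its change from starting point to saddle point. The barrier goes from 47.0 kcal/mol in electronic energy to 46.0 kcal/mol with zero-point energy: by -1.0 kcal/mol. Four in five of 145 counted reactions of the class show a correction from -1.3 kcal/mol to -0.9 kcal/mol, median -1.1 kcal/mol. A margin of 0.2 kcal/mol around the electronic barrier less 1.1 kcal/mol took in at least four in five of these reactions: keep it for a further reaction. Here: 45.9 kcal/mol with the median correction, 46.0 kcal/mol by the calculation: 0.1 kcal/mol apart, inside the margin.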